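Start with what is drawn. The alkene `[CH2:2]=[CH:8]C` carries a methyl group on C8, while its other end, C2, is a plain methylene carbon. The partner `O=[C:3]=[N:5]O` has a central carbon, C3, held between an oxygen and the nitrogen N5, and N5 bears a hydroxyl group. The product `C[CH:8]1[CH2:2][N:5](O)[C:3]1=O` is a ring of four atoms with a carbonyl group at C3 and the hydroxyl group still on N5. To get there, C8-C3 forms and C2-N5 forms. In the drawn structures C8-C2 drops to a single bond, and N5-C3 drops to a single bond as well. The methyl-bearing carbon ends up next to the carbonyl group, and the methylene carbon ends up on nitrogen. At the saddle point the reacting atoms C8, C3, N5 and C2 form a ring of four atoms.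

How high is the climb to that saddle point, and how does the answer move when the same structures are evaluated at another level? A convention comes before any energy: what follows is electronic energy at B3LYP-D3(BJ)/def2-SVP in the gas phase wherever nothing else is named, with each barrier counted from the separated molecules. With the geometry's own level, the calculation finds an 18.4 kcal/mol barrier in electronic energy above the separated molecules at B3LYP-D3(BJ)/def2-SVP in the gas phase. What does the dispersion term contribute to this figure? According to the computed energies, at B3LYP-D3(BJ)/def2-SVP, in electronic energy, the D3(BJ) dispersion term lowers the barrier, counted from the separated molecules, by 4.6 kcal/mol. Leaving that term out gives a 23.0 kcal/mol barrier in electronic energy above the separated molecules at B3LYP/def2-SVP//B3LYP-D3(BJ)/def2-SVP in the gas phase. What does the remaining level say about these structures? A single point there yields a 21.5 kcal/mol barrier in electronic energy above the separated molecules at M06-2X/def2-TZVP//B3LYP-D3(BJ)/def2-SVP in the gas phase. Set against the geometry's own level, in electronic energy in the gas phase, the change from B3LYP-D3(BJ)/def2-SVP to M06-2X/def2-TZVP//B3LYP-D3(BJ)/def2-SVP raises the barrier, counted from the separated molecules, by 3.1 kcal/mol.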